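Student: How near can someone get to the barrier and the saddle-point geometry of this fragmentation when all they have is the drawn structures?

Tutor: Begin with what the forecaster had in hand. It saw the reaction `C[CH2:5][O:7][CH2:4][CH:3]=[O:9]>>[O+:9]#[C-:3].C[CH3:5].[O:7]=[CH2:4]`, the list of bonds that change, and the kind of calculation that was asked for. It saw no energy, no distance and no bond order.

The drawing itself says this. The reactant `C[CH2:5][O:7][CH2:4][CH:3]=[O:9]` gives three products, `[C-:3]#[O+:9]`, `C[CH3:5]` and `[CH2:4]=[O:7]`. C5-H3 forms. C3-H3 breaks, C5-O7 breaks and C4-C3 breaks. The atoms H3, C3, C4, O7 and C5 make a ring of five at the transition state.

Now the reasoning. The forecaster reasoned that three sigma bonds are given up while only one sigma bond and two pi bonds come back. It mistakenly thought that no group in the molecule could steady charge separation or radical character, when in fact the ether oxygen can steady a neighbouring cation or radical, and the carbonyl a neighbouring anion or radical. The forecaster argued that the hydrogen would have to reach a saturated carbon that would be giving up its oxygen. It judged that this would be an awkward geometry for a five-membered ring. From this the forecaster expected a very costly step. It also assumed that the products would lie well above the reactant, so that the transition state should look like the products. On that reasoning C5-O7 should be strongly stretched at the saddle point, and C5-H3 should be fairly short there.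

Next, the calculation, geometry ahead of energy. At the saddle point it gives C5-H3 at 1.46 Å and C3-H3 at 1.25 Å and C5-O7 at 2.15 Å and C4-C3 at 1.60 Å at the transition state. For the two stretched bonds the reactant shows a C5-O7 distance of 1.42 Å in the reactant as the data set optimised it and a C3-H3 distance of 1.11 Å. The new bond to hydrogen has a C5-H3 distance of 1.09 Å in the products as the data set optimised them together.

A word on definitions: charges are IAO charges and bond orders are Wiberg bond orders in the IAO basis, at B3LYP-D3(BJ)/def2-SVP on the data set's geometries. On how far each bond has come: C5-O7 has made 59% of its change in bond order at the transition state, and C4-C3 has made 16% of its change in bond order. For the two bonds to the hydrogen, C5-H3 has made 35% of its change in bond order, and C3-H3 has made 35% of its change in bond order. Over the whole set, the four forming and breaking bonds have made 36% of their change in bond order on average.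

For the energies, a convention: energies are given in electronic energy at ωB97X-D3/def2-TZVP in the gas phase, unless something else is named, and a barrier is counted from the reactant as the data set optimised it. The energies at ωB97X-D3/def2-TZVP are those of the data set of Grambow, Pattanaik and Green; the set checked that the motion of the imaginary mode fits the bonds that change and reports no path followed down from the saddle point; bond orders, charges and any energy named at B3LYP-D3(BJ)/def2-SVP are ours, on the data set's geometries. The calculation gives a barrier of 78.4 kcal/mol in electronic energy at ωB97X-D3/def2-TZVP in the gas phase (above the reactant as the data set optimised it). Between the two sides it gives a reaction energy of 9.3 kcal/mol in electronic energy at ωB97X-D3/def2-TZVP in the gas phase (between the two sides as the data set optimised them). For the way back it gives a reverse barrier of 69.1 kcal/mol in electronic energy at ωB97X-D3/def2-TZVP in the gas phase (above the products as the data set optimised them together, as one complex).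

Now the verdicts, one guess at a time. On the height: the blind forecast of 80.0 kcal/mol for the barrier in electronic energy at ωB97X-D3/def2-TZVP in the gas phase (above the reactant as the data set optimised it) came out 1.6 kcal/mol too high, which counts as a hit. On the ether bond: the blind forecast of 2.10 Å for C5-O7 at the transition state came out 0.05 Å too short, which counts as a hit. On the new bond to hydrogen: the forecast of 1.40 Å for C5-H3 came out 0.06 Å too short, which counts as a hit. On the look of the saddle point: the blind forecast that the transition state would be late does not hold: the transition state is early.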